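The question is how high the barrier of the step `CCCCn1c2ccc(O)cc2c(/C=C2/C(c3c(c[c:3](O)[cH:6][c:8]3O)O2)=O)c1.[CH3:7]>>C(C)CCn1cc(/C=C2/C(C3=[C:8]([C@H:6]([CH3:7])[C:3](C=C3O2)O)O)=O)c2c1ccc(O)c2` lies and how long C6-C7 is at its transition state. The forecaster could see the structures, the bonds that change, the level and the medium, and it could see no number from the calculation. As drawn, C6 carries a hydrogen and stands between C3 and C8, and each of these two carbons bears a hydroxyl group. In the product C6 bears C7 and a hydrogen. C6-C7 forms and no drawn bond breaks, while C3-C6 and C6-C8 each drop to a single bond.

The step is an attack of a small carbon radical at a carbon of a six-membered aromatic ring.

The forecaster reasoned that a plain benzene ring would serve as the yardstick, with a barrier set mostly by what the ring gives up and partly offset by the new carbon-carbon bond. It reasoned that this ring would give up less, since its oxygen substituents and its conjugation with the ring carbonyl group should weaken its ring stabilisation. The developing spin should be stabilised by the hydroxyl groups, and the forecaster mistakenly thought it should also spread toward the carbonyl group and the extended conjugated system, though the carbonyl group is meta to C6 and the spin falls mainly on the carbons ortho and para to C6. The forecaster expected the carbonyl group to make the ring a somewhat better partner for a mildly nucleophilic radical. The oxygen donors should make the ring electron-rich, and that should not especially favour the methyl radical. The forecaster concluded that the barrier should lie somewhat below that of simple benzene. It reasoned that an exothermic step should have an early transition state with a long forming bond. It expected C6-C7 to be close to the usual distance for methyl addition to an arene and perhaps very slightly longer for the lowered barrier.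

A neural network potential named OrbMol v2 provided both energies and geometries. Counting starts at the separated molecules, in gas-phase electronic energy.

This step has a barrier of 9.7 kcal/mol. The blind forecast of 7.0 kcal/mol for the barrier ended up 2.7 kcal/mol too low. The step as a whole carries a -14.9 kcal/mol reaction energy between the separated, relaxed molecules of the two sides. The barrier comes from a single initial conformer.

Next come the bonds at C6. In the reactant the ring shows C3-C6 measuring 1.40 Å at the path's start and a C6-C8 distance of 1.38 Å at the path's reactant end. In the product the same two bonds show C3-C6 at 1.51 Å at the path's end and a C6-C8 distance of 1.50 Å at the end of the path. The new bond there shows C6-C7 measuring 1.54 Å in the path's last minimum. The optimised transition state has a C3-C6 distance of 1.42 Å at the saddle and a C6-C8 distance of 1.41 Å in the transition state. For the new bond, the same structure has C6-C7 at 2.14 Å at the saddle. The forecast of 2.31 Å for C6-C7 ended up 0.17 Å too long. The potential approximates ωB97M-V with def2-TZVPD. The energy of the separated reactants was raised by four tenths of a kcal/mol, a shift fitted to DFT on similar steps.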